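`N#C[C@H:6]1[CH2:3][C:8](C(F)(F)F)=[N:2]1`

What does replacing the methoxy group on C6 with a cyano group do to this ring opening?

Start with the drawing of the cyano member, `N#C[C@H:6]1[CH2:3][C:8](C(F)(F)F)=[N:2]1>>N#C/[CH:6]=[N:2]\[C:8](C(F)(F)F)=[CH2:3]`, and set beside it the methoxy member, `CO[C@@H:6]1[CH2:3][C:8](C(F)(F)F)=[N:2]1>>CO/[CH:6]=[N:2]\[C:8](C(F)(F)F)=[CH2:3]`. Each reactant is a four-membered ring of three carbons and one nitrogen. The ring nitrogen, N2, carries a double bond to C8, and C8 bears the trifluoromethyl group. C3 is a methylene carbon between C8 and C6. C6 is joined to N2 and C3, and it holds one hydrogen and the group that varies: a cyano group in one member, a methoxy group in the other.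

Now read across the arrow. C3-C6 breaks, and the ring opens to a chain. C3-C8 rises to a double bond, N2-C6 rises to a double bond, and C8-N2 drops to a single bond. The varied group stands directly on C6, an atom that loses a bond and takes on a double bond to N2.

That leaves three things open. How high is the barrier in each member? What does C3-C6 look like at the transition state in each? And where does each step end?

Take the barrier. What follows is electronic energy at ωB97M-V/def2-TZVP on geometries from B3LYP-D3(BJ)/def2-SVP in the gas phase wherever nothing else is named, with each barrier counted from the reactant at its lowest located minimum. For the barrier itself, from the methoxy member to the cyano member the barrier in electronic energy above the reactant at its lowest located minimum at ωB97M-V/def2-TZVP//B3LYP-D3(BJ)/def2-SVP in the gas phase goes up by 1.8 kcal/mol, from 38.4 kcal/mol to 40.2 kcal/mol.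

Next comes the transition state of each member. The bond to look at is C3-C6, the one that the drawing marks as breaking and the one attached to the atom bearing the varied group. By bond order is meant the Wiberg bond order in the IAO basis, at B3LYP-D3(BJ)/def2-SVP. On that scale, the share of its change in bond order that C3-C6 has made at the transition state of the methoxy member, 49%, and that at the transition state of the cyano member, 46%, are about the same. Along the path as a whole, the transition state is central in both members.

Where does each step end? The products are open chains, `[CH2:3]=[C:8](/[N:2]=[CH:6]\C#N)C(F)(F)F` and `[CH2:3]=[C:8](/[N:2]=[CH:6]\OC)C(F)(F)F`. Each has a methylene end on C8, which also keeps the trifluoromethyl group, and each has the varied group on C6, at the far end of the chain. Between these products and their reactants, the reaction energy in electronic energy between the separate, relaxed molecules of the two sides at ωB97M-V/def2-TZVP//B3LYP-D3(BJ)/def2-SVP in the gas phase for the cyano member, -1.9 kcal/mol, is higher than that for the methoxy member, -8.5 kcal/mol.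

A second pair of barriers stands beside the first, for you to compare: the barrier in electronic energy above the reactant at its lowest located minimum at B3LYP-D3(BJ)/def2-SVP in the gas phase for the cyano member, 35.6 kcal/mol, is higher than that for the methoxy member, 33.8 kcal/mol.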